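Student: In `C1CC1[N+:8](=[CH2:5])[O-:3].CN(C)[C:4]#[N:9]>>CN(C)[C:4]1=[N:9][CH2:5][N:8](C2CC2)[O:3]1`, what happens, bond by bond, and how hard is it?

Tutor: Begin with the drawing and the groups on the atoms that react. In the left-hand molecule, N8 carries a positive formal charge and holds three neighbours: O3 with its negative formal charge, the methylene end C5, and a cyclopropyl ring. In the other molecule, C4 is the carbon of the cyano group, N9 is its nitrogen, and a dimethylamino group sits on C4. Partner A is `[CH2:5]=[N+:8]([O-:3])C1CC1`, which bears O3, C5 and N8, and partner B is `CN(C)[C:4]#[N:9]`, which bears C4 and N9. The step drawn here, read from left to right, is a 1,3-dipolar cycloaddition of a nitrone to a nitrile.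

Now follow the atoms. O3 has to reach C4 and C5 has to reach N9, so two bonds form, O3-C4 and C5-N9. The product carries a ring of five atoms. The double bond C5-N8 drops to a single bond. The triple bond N9-C4 drops to a double bond. That leaves the open questions. Do the two new bonds grow in one movement along the path, or does one of them run ahead? How far have they come at the transition state? And what does the climb cost?

Take the geometry of the saddle point first. The optimised structure has lengths of 2.07 Å for C5-N9 and 1.99 Å for O3-C4 at the transition state. The finished ring has C5-N9 measuring 1.45 Å at the product end of the path and O3-C4 measuring 1.37 Å.

To follow the bonding, a word on terms: by bond order is meant the Wiberg bond order in the IAO basis, by charge the IAO charge, at B3LYP-D3(BJ)/def2-SVP. How far have the new bonds come? The bond order of C5-N9 at the transition state, 0.37, and that of O3-C4, 0.35, are about the same. C5-N9 has covered 36% of the way to its product bond order at the transition state, and O3-C4 has covered 35% of the way to its product bond order. C5-N9 and O3-C4 are about equally far along at the transition state, and along the path C5-N9 and O3-C4 change together. Along the path the bonds change in one stage.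

And the bonds that lose order? The transition state has C5-N8 with a bond order of 1.42 at the transition state, N9-C4 with a bond order of 2.29 and N8-O3 with a bond order of 1.13.

Where between reactant and product does this saddle point lie? On average the two forming bonds stand at 36% of their change in bond order, and the transition state is early.

Which partner gives electrons on the way there? Partner A has given up 0.08 e of charge at the transition state, and partner B has taken up 0.08 e of charge at the transition state.

Now the energies. Energies are given in free energy (low modes after Grimme, 1 M) at ωB97M-V/def2-TZVP//B3LYP-D3(BJ)/def2-SVP in the gas phase, unless something else is named, and a barrier is counted from the separated molecules. How high is the climb? The calculation gives a barrier of 25.9 kcal/mol in free energy (low modes after Grimme, 1 M) above the separated molecules at ωB97M-V/def2-TZVP//B3LYP-D3(BJ)/def2-SVP in the gas phase.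

What does it cost, in electronic energy, to bend each partner into shape? The electronic distortion energy of partner A at B3LYP-D3(BJ)/def2-SVP in the gas phase, 20.7 kcal/mol, is larger than that of partner B, 11.2 kcal/mol. The 20.7 kcal/mol of electronic energy to distort partner A, the 11.2 kcal/mol of electronic energy to distort partner B and the electronic interaction energy of -22.5 kcal/mol between them add up to the barrier of 9.4 kcal/mol in electronic energy above the separated molecules at B3LYP-D3(BJ)/def2-SVP in the gas phase.

Where does the step end? It ends with a -22.4 kcal/mol reaction energy in free energy (low modes after Grimme, 1 M) between the separate, relaxed molecules of the two sides at ωB97M-V/def2-TZVP//B3LYP-D3(BJ)/def2-SVP in the gas phase.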